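The problem as it is set: take the rearrangement `C=[C:4](C)[N:9](N)[C:2](O)=[C:5](C)C>>C=[C:4](C)[C:5](C)(C)/[C:2](O)=[N:9]\N`, in which an isopropenyl group changes its point of attachment inside one molecule. How high is the barrier, and which of the two bonds at the migrating carbon, C4-C5 or N9-C4, is further along at the transition state? What follows is electronic energy at B3LYP-D3/TZVP in the gas phase wherever nothing else is named, with each barrier counted from the reactant as the data set optimised it on its own. Bond orders and charges are ours, at B3LYP-D3(BJ)/def2-SVP on the geometries of the RGD1 data set; the energies are that set's own, at B3LYP-D3/TZVP; the set assigned the saddle point to this reaction with a trained classifier, and it reports no path followed from it at a DFT level.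

The solution begins with the drawn structures. In the reactant `C=[C:4](C)[N:9](N)[C:2](O)=[C:5](C)C`, C4 of the isopropenyl group is bonded to N9. N9 also bears an amino group and is bonded to C2. C2 bears the hydroxyl group and is doubly bonded to C5, which bears two methyl groups. In the product `C=[C:4](C)[C:5](C)(C)/[C:2](O)=[N:9]\N`, C4 is bonded to C5, and the terminal methylene group sits on C4 as it did in the reactant. So C4-C5 forms and N9-C4 breaks. N9-C2 rises to a double bond, and C2-C5 drops to a single bond. The reacting atoms C4, N9, C2 and C5 form a ring of four atoms at the transition state.

What would one expect from this alone? The forecaster reasoned that a four-membered arrangement should be a hard one for a migrating carbon, and that the barrier should therefore be high. The forecaster also thought that polarity would help, with C5 as the nucleophilic carbon and with the amino group on N9 expected to steady positive character there. It reasoned that N9 could let go of C4 as the bond between C2 and N9 took on imine character. The forecaster pictured an ion-pair-like arrangement in which the breaking bond would be long and the forming bond would be longer again, with C4 only weakly bound to either neighbour.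

Now the height of the climb. For this step the calculation gives a 55.2 kcal/mol barrier in electronic energy at B3LYP-D3/TZVP in the gas phase (above the reactant as the data set optimised it on its own). On the barrier: the blind forecast of 35.0 kcal/mol for the barrier in electronic energy at B3LYP-D3/TZVP in the gas phase (above the reactant as the data set optimised it on its own) came out 20.2 kcal/mol too low. Between the two sides the calculation finds a reaction energy in electronic energy at B3LYP-D3/TZVP in the gas phase (between the molecules of the two sides, each as the data set optimised it on its own) that comes to -15.1 kcal/mol. The way back meets a 70.3 kcal/mol reverse barrier in electronic energy at B3LYP-D3/TZVP in the gas phase (above the product as the data set optimised it on its own).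

Next, where does C4 sit between its two neighbours? The geometry of the saddle point has 1.91 Å for C4-C5 and 1.60 Å for N9-C4 at the transition state. On the forming bond: the forecast of 2.20 Å for C4-C5 came out 0.29 Å too long. On the breaking bond: the forecast of 2.00 Å for N9-C4 came out 0.40 Å too long.

Distances alone do not say how far a bond has changed, and bond orders are the tool for that question. A word on terms: by bond order is meant the Wiberg bond order in the IAO basis, by charge the IAO charge, at B3LYP-D3(BJ)/def2-SVP on the data set's geometries. The calculation gives C4-C5 with a bond order of 0.58 at the transition state and N9-C4 with a bond order of 0.72. In the backbone it gives N9-C2 with a bond order of 1.51 and C2-C5 with a bond order of 1.06. As shares of each bond's change: C4-C5 has made 59% of its change in bond order, and N9-C4 has made 28% of its change in bond order. On the two bonds at C4: C4-C5 is further along than N9-C4 at the transition state. On the position of the saddle point between the two sides: the transition state is central.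

How much charge is there on the migrating carbon and its partners? The calculation puts a charge of 0.13 e on C4 at the transition state, a charge of -0.07 e on N9 and a charge of -0.08 e on C5.

Answer: a barrier of 55.2 kcal/mol in electronic energy at B3LYP-D3/TZVP in the gas phase (above the reactant as the data set optimised it on its own); C4-C5 further along than N9-C4 at the transition state.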